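Problem. Take the step `C[CH:9]=[O:1].N[CH2:8][CH:2](O)[OH:7]>>O[CH:2]=[O:7].C[CH:9]([OH:1])[CH2:8]N`, in which acetaldehyde meets a diol that bears an aminomethyl group. How high is the barrier, and what are the four lengths C8-C9, H7-O1, C2-C8 and O7-H7 at the transition state? The RGD1 data set gives the saddle point and the energies: electronic energies at B3LYP-D3/TZVP in the gas phase, each side as the set optimised it, each molecule on its own. Ours, on the set's geometries, are the bond orders (Wiberg, IAO basis) and the IAO charges, at B3LYP-D3(BJ)/def2-SVP. The set assigned the saddle point to this reaction with a trained classifier, and it reports no path followed from it at a DFT level.

Solution. What has to be known to begin with is which bonds change, and the drawn structures say it. In the reactants H7 sits on O7 and C8 is bonded to C2. In the products the former H7 sits on O1 and C8 is bonded to C9. So C8-C9 forms, H7-O1 forms, C2-C8 breaks and O7-H7 breaks. The reacting atoms O1, C9, C8, C2, O7 and H7 make a ring of six atoms at the transition state.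

What would one say about the height without a computer? The forecaster reasoned that handing over a carbon group costs more than handing over a hydrogen, since the carbon would have to be partly bonded to two carbons at once. It reasoned that the negative character on C8 would get scant help from the amino group. The forecaster judged that the proton relay should avoid charge separation, so that the barrier would be high for an uncatalysed step but not extreme. For the geometry it expected a long, partly made C8-C9 bond. The proton was expected roughly between the two oxygens and somewhat closer to O1.

How high, then? The calculation gives a barrier above the separate reactants that comes to 54.4 kcal/mol. On that height, the blind forecast of 45.0 kcal/mol for the barrier was 9.4 kcal/mol too low. What do the two sides differ by? The answer is a reaction energy of -7.3 kcal/mol. The way back has a reverse barrier of 61.6 kcal/mol above the separate products.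

Where do the atoms stand? The optimised saddle point has C8-C9 at 2.33 Å and H7-O1 at 1.13 Å and C2-C8 at 2.13 Å and O7-H7 at 1.28 Å at the transition state. The forecast of 2.20 Å for C8-C9 was 0.13 Å too short, which counts as a hit. For the proton's new bond, the forecast of 1.25 Å for H7-O1 was 0.12 Å too long, which counts as a hit.

How far has each bond changed in that one picture? By bond order, C8-C9 has made 33% of its change in bond order, and C2-C8 has made 55% of its change in bond order. Across the carbon transfer, at the transition state, C8-C9 is less advanced than C2-C8. As a whole, this is a central transition state.

In short: a barrier of 54.4 kcal/mol above the separate reactants at B3LYP-D3/TZVP; C8-C9 at 2.33 Å and H7-O1 at 1.13 Å and C2-C8 at 2.13 Å and O7-H7 at 1.28 Å at the transition state. A second calculation, at the more reliable ωB97M-V/def2-TZVP//B3LYP-D3(BJ)/def2-SVP and with each molecule at its lowest located minimum, gives this step a forward barrier of 62.6 kcal/mol and a reaction energy of -11.8 kcal/mol.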